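`CC(C)(c1cc(F)cc(F)c1)[C:4]#[CH:3].C[B:2](Cl)[Cl:1]`

The alkyne carbon C4 carries a quaternary carbon, which bears two methyl groups and a phenyl ring with two fluorine atoms. The other alkyne carbon, C3, carries a hydrogen. The boron B2 carries a methyl group and two chlorine atoms, one of which is Cl1.

The step is drawn as `CC(C)(c1cc(F)cc(F)c1)[C:4]#[CH:3].C[B:2](Cl)[Cl:1]>>CC(C)(c1cc(F)cc(F)c1)/[C:4](=[CH:3]/[Cl:1])[B:2](C)Cl`. Two bonds form, C4-B2 and C3-Cl1, and B2-Cl1 breaks.

The step drawn here, read from left to right, is a haloboration of an alkyne, boron and the halogen adding to one side over four centres.

How high is the barrier of this step? And what exactly does that figure count: which kind of energy, and from which starting point?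

Unless something else is named, an energy here is an electronic energy at ωB97M-V/def2-TZVP on geometries from B3LYP-D3(BJ)/def2-SVP in the gas phase and a barrier is counted from the separated molecules. On that footing the calculation finds a barrier that comes to 19.2 kcal/mol above the separated molecules, in electronic energy at ωB97M-V/def2-TZVP//B3LYP-D3(BJ)/def2-SVP in the gas phase.

What becomes of this figure when the kind of energy changes? Zero-point energy is the first addition, and with it the saddle point stands at a barrier that comes to 20.3 kcal/mol above the separated molecules, in electronic energy with zero-point energy at ωB97M-V/def2-TZVP//B3LYP-D3(BJ)/def2-SVP in the gas phase. Enthalpy comes next, with a barrier that comes to 19.7 kcal/mol above the separated molecules, in enthalpy at ωB97M-V/def2-TZVP//B3LYP-D3(BJ)/def2-SVP in the gas phase.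

And free energy? Here the step has a barrier that comes to 35.1 kcal/mol above the separated molecules, in free energy (harmonic, 1 atm) at ωB97M-V/def2-TZVP//B3LYP-D3(BJ)/def2-SVP in the gas phase. The barrier, counted from the separated molecules, rises by 15.9 kcal/mol when free energy (harmonic, 1 atm) takes the place of electronic energy at B3LYP-D3(BJ)/def2-SVP in the gas phase.

What do the soft vibrations contribute? The treatment of low modes after Grimme gives each vibration an entropy between that of a harmonic oscillator and that of a free rotor, closer to the rotor the softer the vibration, while zero-point energy and enthalpy stay harmonic. Under that treatment the saddle point stands at a barrier that comes to 35.4 kcal/mol above the separated molecules, in free energy (low modes after Grimme, 1 atm) at ωB97M-V/def2-TZVP//B3LYP-D3(BJ)/def2-SVP in the gas phase.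

Does the standard state matter too? The harmonic treatment now comes out as a barrier that comes to 33.2 kcal/mol above the separated molecules, in free energy (harmonic, 1 M) at ωB97M-V/def2-TZVP//B3LYP-D3(BJ)/def2-SVP in the gas phase. The low-mode treatment comes out as a barrier that comes to 33.5 kcal/mol above the separated molecules, in free energy (low modes after Grimme, 1 M) at ωB97M-V/def2-TZVP//B3LYP-D3(BJ)/def2-SVP in the gas phase.

From where is the climb counted? Every figure so far starts from the separated molecules. The two partners also form a complex, and that minimum at the reactant end of the path is a second starting point. From it the calculation has a barrier that comes to 25.3 kcal/mol above the complex of the two partners, in electronic energy at ωB97M-V/def2-TZVP//B3LYP-D3(BJ)/def2-SVP in the gas phase. The same saddle point also stands at a barrier that comes to 28.7 kcal/mol above the complex of the two partners, in free energy (harmonic, 1 atm) at ωB97M-V/def2-TZVP//B3LYP-D3(BJ)/def2-SVP in the gas phase. With the low modes treated as described, the figure is a barrier that comes to 27.4 kcal/mol above the complex of the two partners, in free energy (low modes after Grimme, 1 atm) at ωB97M-V/def2-TZVP//B3LYP-D3(BJ)/def2-SVP in the gas phase.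

What separates the two starting points on the geometry's own footing? Counted from the complex of the two partners the barrier in electronic energy at B3LYP-D3(BJ)/def2-SVP in the gas phase is 8.3 kcal/mol higher than counted from the separated molecules. One caution: in a basis of this size each partner borrows the other's basis functions once the two are close, which lowers the complex and the transition state by a few kcal/mol against the separated molecules (basis-set superposition).

Where does the step lead? In the product C3 carries Cl1 and C4 carries B2, and the boron keeps its methyl group and one chlorine.

The path has a reaction energy of -9.4 kcal/mol between the minima at the two ends of the path, in electronic energy at B3LYP-D3(BJ)/def2-SVP in the gas phase.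

It also has a reaction energy of -7.7 kcal/mol between the minima at the two ends of the path, in electronic energy at ωB97M-V/def2-TZVP//B3LYP-D3(BJ)/def2-SVP in the gas phase.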